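Which groups sit on or next to the reacting atoms in `N#Cc1cccc(S[C:3]([O:1][CH2:9][CH:6]=[CH2:4])=[S:2])c1>>N#Cc1cccc(S[C:3](=[O:1])[S:2][CH2:4][CH:6]=[CH2:9])c1`?

The step drawn here, read from left to right, is a [3,3] rearrangement of an O-allylic thiono compound to the S-allylic thiolo compound, drawn as one step.

What is the molecule on the left? Its central carbon is C3, which carries S2 by a double bond, O1 by a single bond and a further, unlabelled sulfur atom by a single bond. That unlabelled sulfur bears a benzene ring, and a cyano group stands meta to the sulfur on that ring. O1 bears an allyl group, joined through its methylene end C9. C6 is the middle carbon of this chain and carries one hydrogen, and C4 is the terminal methylene carbon, double-bonded to C6.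

What is the molecule on the right? Here C3 is the carbon of a carbonyl group, with O1 as its oxygen, and it stands between two sulfur atoms: S2 and the one that bears the ring. The allyl group now sits on S2, with C4 as its methylene end, C6 again in the middle and C9 as the terminal methylene carbon.

Which bonds are new on the product side, and which are gone? S2-C4 is the new bond, and O1-C9 is lost. On the central carbon, C3-O1 rises to a double bond and S2-C3 drops to a single bond. Within the chain, C9-C6 rises to a double bond and C6-C4 drops to a single bond.

The geometries come from B3LYP-D3(BJ)/def2-SVP and stay the same at both levels; all energies are electronic energies in the gas phase; reaction energies are differences between the reactant and the product, each at its lowest located minimum. The reaction energy of this step is -13.7 kcal/mol at B3LYP-D3(BJ)/def2-SVP, -15.6 kcal/mol at B3LYP-D3(BJ)/def2-TZVP; the shift is -1.9 kcal/mol. For this class (367 counted steps), the median shift is -2.3 kcal/mol, with eight of ten between -2.7 kcal/mol and -1.8 kcal/mol; this step is among those counted and lies inside that span. For a further step of this class, the estimate of the reaction energy at B3LYP-D3(BJ)/def2-TZVP is the value at B3LYP-D3(BJ)/def2-SVP less 2.3 kcal/mol, allowing 0.5 kcal/mol, as far as that span reaches from the median; the margin is on the shift between the two levels alone, not on how accurate either level is. Worked on this step, -13.7 kcal/mol less 2.3 kcal/mol makes -16.0 kcal/mol; the calculation at B3LYP-D3(BJ)/def2-TZVP has -15.6 kcal/mol; the two values lie 0.4 kcal/mol apart, inside the margin; the rule aside, 1.9 kcal/mol separates the value at B3LYP-D3(BJ)/def2-SVP from the value at B3LYP-D3(BJ)/def2-TZVP.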